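What happens to this amine oxide as drawn, and how high is the barrier of the step?

Start with the drawing: `C[N+:7](C)([C@@H:5](c1ccccc1)[CH:8]=[CH2:4])[O-:6]>>C[N:7](C)[O:6][CH2:4]/[CH:8]=[CH:5]/c1ccccc1`. In the reactant, N7 carries a formal positive charge and bears two methyl groups, O6 and C5. O6 carries the formal negative charge and has no other bond. C5 is a stereocentre: besides N7, it bears a hydrogen, a phenyl ring and a vinyl group, whose inner carbon is C8 and whose methylene end is C4.

As drawn, from left to right, this step is a [2,3]-Meisenheimer rearrangement of an allylic amine oxide.

The C5-N7 bond breaks and a new C4-O6 bond forms. C4-C8 drops to a single bond, and C8-C5 rises to a double bond. In the product, the formal charges are gone and N7 is a neutral amine nitrogen, bonded to O6 and the two methyl groups. C4 is now a methylene bearing O6, and C5 bears the phenyl ring and a hydrogen on the new double bond, which is drawn with C4 and the phenyl ring trans across it.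

The geometries come from B3LYP-D3(BJ)/def2-SVP; the barriers, electronic energies in the gas phase, count from the reactant at its lowest located minimum.

This step's barrier reads 6.0 kcal/mol at B3LYP-D3(BJ)/def2-SVP and 6.9 kcal/mol at B3LYP-D3(BJ)/def2-TZVP, a move by +0.9 kcal/mol.

The 91 steps of its class computed alike show +2.3 kcal/mol in the median for that change, eight of ten between +0.9 kcal/mol and +3.3 kcal/mol: this step lies at the lower edge of that span.

For a next step of this class computed alike, add the class's median to its barrier at B3LYP-D3(BJ)/def2-SVP and allow 1.4 kcal/mol either way for the barrier at B3LYP-D3(BJ)/def2-TZVP: for eight of ten or more of the counted steps the allowance was enough.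

With no median added, this step's two barriers, 6.0 kcal/mol and 6.9 kcal/mol, are 0.9 kcal/mol apart; counting the median in, the sum is 8.3 kcal/mol, the distance 1.4 kcal/mol: within the allowance; here the barrier at B3LYP-D3(BJ)/def2-SVP taken as it is lies nearer than the sum.

This step is one of the 91 steps counted. On the same geometries the more reliable ωB97M-V/def2-TZVP gives this step a barrier of 15.5 kcal/mol.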